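Which atoms make up the ring in which the bonds change? The drawn reaction names them: `CC(C)/[CH:1]=[S+:7]/[O-:5].C[C:6](c1ccco1)=[CH2:8]>>CC(C)[C@@H:1]1[S:7][O:5][C@@:6](C)(c2ccco2)[CH2:8]1`. At the saddle point the reacting atoms C1, S7, O5, C6 and C8 form a ring of five atoms, and the transition state is endo. Endo and exo go by the alkene's methyl group here, and not by its aryl group.

What does the drawing say about these atoms? C1 carries the isopropyl group and is double-bonded to S7, and S7 is joined to O5. On the alkene, C6 carries the methyl group and the furan ring, and C8 is the methylene end. Two bonds form, C1-C8 and O5-C6. C1-S7 drops to a single bond, and C8-C6 drops to a single bond. As drawn, from left to right, this step is a 1,3-dipolar cycloaddition of a sulfine (a thiocarbonyl oxide) to an alkene.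

Where do the structures behind any energy come from? The saddle point and the minima on both sides were optimised at B3LYP-D3(BJ)/def2-SVP, and every other level here is a single point on those structures. Energies are given in electronic energy at B3LYP-D3(BJ)/def2-SVP in the gas phase, unless something else is named, and a barrier is counted from the separated molecules.

Three things stay open. What does each other level do to the barrier? How high is the barrier at each level? And what reaction energy does each level give?

The shifts come before the barriers. The opening test changes the basis set and keeps the functional of the geometry's own level. In the calculation, going from B3LYP-D3(BJ)/def2-SVP to B3LYP-D3(BJ)/def2-TZVP//B3LYP-D3(BJ)/def2-SVP, in electronic energy in the gas phase, raises the barrier, counted from the separated molecules, by 7.3 kcal/mol.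

A second functional now comes in, with three basis sets, taken one at a time. Going from B3LYP-D3(BJ)/def2-SVP to M06-2X/6-311+G(d,p)//B3LYP-D3(BJ)/def2-SVP, in electronic energy in the gas phase, raises the barrier, counted from the separated molecules, by 5.6 kcal/mol. What does the next basis set do? Going from B3LYP-D3(BJ)/def2-SVP to M06-2X/6-31G(d)//B3LYP-D3(BJ)/def2-SVP, in electronic energy in the gas phase, raises the barrier, counted from the separated molecules, by 4.5 kcal/mol. And the third? Going from B3LYP-D3(BJ)/def2-SVP to M06-2X/def2-TZVP//B3LYP-D3(BJ)/def2-SVP, in electronic energy in the gas phase, raises the barrier, counted from the separated molecules, by 10.4 kcal/mol.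

One functional is left, with one basis set. Going from B3LYP-D3(BJ)/def2-SVP to PBE0-D3(BJ)/def2-TZVP//B3LYP-D3(BJ)/def2-SVP, in electronic energy in the gas phase, raises the barrier, counted from the separated molecules, by 6.8 kcal/mol.

With every shift on the table, how high is the barrier itself at each level? Keeping the structures of the saddle point and of the minima on both sides as B3LYP-D3(BJ)/def2-SVP gave them, the barrier in electronic energy above the separated molecules in the gas phase is 5.6 kcal/mol at B3LYP-D3(BJ)/def2-SVP, 12.9 kcal/mol at B3LYP-D3(BJ)/def2-TZVP, 11.2 kcal/mol at M06-2X/6-311+G(d,p), 10.1 kcal/mol at M06-2X/6-31G(d), 16.0 kcal/mol at M06-2X/def2-TZVP and 12.4 kcal/mol at PBE0-D3(BJ)/def2-TZVP.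

Now the reaction energies, in the same order of levels, with the separated reactants on one side and the relaxed product on the other. The geometry's own level gives a -42.1 kcal/mol reaction energy in electronic energy between the separate, relaxed molecules of the two sides at B3LYP-D3(BJ)/def2-SVP in the gas phase. The calculation then shows a -23.8 kcal/mol reaction energy in electronic energy between the separate, relaxed molecules of the two sides at B3LYP-D3(BJ)/def2-TZVP//B3LYP-D3(BJ)/def2-SVP in the gas phase. Next comes a -46.1 kcal/mol reaction energy in electronic energy between the separate, relaxed molecules of the two sides at M06-2X/6-311+G(d,p)//B3LYP-D3(BJ)/def2-SVP in the gas phase. Then stands a -51.0 kcal/mol reaction energy in electronic energy between the separate, relaxed molecules of the two sides at M06-2X/6-31G(d)//B3LYP-D3(BJ)/def2-SVP in the gas phase. The fifth entry is a -34.6 kcal/mol reaction energy in electronic energy between the separate, relaxed molecules of the two sides at M06-2X/def2-TZVP//B3LYP-D3(BJ)/def2-SVP in the gas phase. The last of the six is a -32.3 kcal/mol reaction energy in electronic energy between the separate, relaxed molecules of the two sides at PBE0-D3(BJ)/def2-TZVP//B3LYP-D3(BJ)/def2-SVP in the gas phase.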